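`C[CH:2]=[CH2:6].CO[CH:1](C)[N:9]=[C:4]=N`

C1 carries a methoxy group, a methyl group and a hydrogen, H1, and it is bonded to N9. N9 is doubly bonded to C4, and C4 is doubly bonded to a second nitrogen that bears a hydrogen. In the other molecule, C2 carries a methyl group and is doubly bonded to C6, a methylene end. The reaction as drawn is `C[CH:2]=[CH2:6].CO[CH:1](C)[N:9]=[C:4]=N>>[H]/N=[C:4](/[N:9]=[C:1](/C)OC)[CH:2](C)[CH3:6]`.

Which bonds have to change? H1 leaves C1 and ends up on C6, so C1-H1 breaks and C6-H1 forms. C2-C4 forms as well and joins the two molecules. C1-N9 rises to a double bond, while C4-N9 drops to a single bond and C2-C6 drops to a single bond. The outer nitrogen keeps its double bond to C4. Two bonds form and one breaks, and in the product C2 bears two methyl groups.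

Where do the geometries come from? The saddle point and the minima on both sides were optimised at B3LYP-D3(BJ)/def2-SVP. At the saddle point the reacting atoms form a ring of six atoms: C1, H1, C6, C2, C4 and N9. Every other level in this text is a single point on those geometries.

How high is the barrier at the level of the geometries? Barriers are counted from the separated molecules; unless something else is named they are given in electronic energy, in the gas phase, at B3LYP-D3(BJ)/def2-SVP. The calculation gives a barrier of 26.7 kcal/mol in electronic energy above the separated molecules at B3LYP-D3(BJ)/def2-SVP in the gas phase.

What comes out when the dispersion term is taken away, at B3LYP/def2-SVP? On those geometries the calculation returns a barrier of 34.8 kcal/mol in electronic energy above the separated molecules at B3LYP/def2-SVP//B3LYP-D3(BJ)/def2-SVP in the gas phase. At B3LYP-D3(BJ)/def2-SVP, in electronic energy, the D3(BJ) dispersion term lowers the barrier, counted from the separated molecules, by 8.1 kcal/mol.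

What does M06-2X/def2-TZVP make of the same geometries? Here, on the same geometries, the calculation yields a barrier of 35.5 kcal/mol in electronic energy above the separated molecules at M06-2X/def2-TZVP//B3LYP-D3(BJ)/def2-SVP in the gas phase. In electronic energy in the gas phase, the change from B3LYP-D3(BJ)/def2-SVP to M06-2X/def2-TZVP//B3LYP-D3(BJ)/def2-SVP raises the barrier, counted from the separated molecules, by 8.8 kcal/mol.

One level remains: what number belongs to ωB97M-V/def2-TZVP? On those geometries again, the calculation comes to a barrier of 36.1 kcal/mol in electronic energy above the separated molecules at ωB97M-V/def2-TZVP//B3LYP-D3(BJ)/def2-SVP in the gas phase. In electronic energy in the gas phase, the change from B3LYP-D3(BJ)/def2-SVP to ωB97M-V/def2-TZVP//B3LYP-D3(BJ)/def2-SVP raises the barrier, counted from the separated molecules, by 9.4 kcal/mol.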